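How high is the barrier for `O=C(Nc1n[nH]c([S@:5]([CH2:1][CH:2]=[CH2:9])=[O:7])c1S(=O)(=O)c1ccccc1)c1cccs1>>c1ccccc1S(=O)(=O)c1c([S:5][O:7][CH2:9][CH:2]=[CH2:1])[nH]nc1NC(c1cccs1)=O`, and how long are the two changing bonds at the saddle point?

On seeing these structures, the forecaster thought that a strong sulfur-oxygen bond with partly double character would become a weak single bond. The forecaster reasoned that the step should therefore cost energy. It reasoned that much of that cost should appear at the transition state. The forecaster judged that the pyrazole ring would be electron-poor, and that the phenylsulfonyl group beside it would make it more so. The forecaster argued that this should stabilise electron density developing at sulfur and lower the barrier slightly. The hydrogen on the ring nitrogen might form a contact with the sulfoxide oxygen in the reactant, and the forecaster reasoned that losing this contact would add a little to the barrier. The forecaster concluded that these effects would shift its barrier estimate only slightly. For the geometry, the forecaster expected a somewhat late transition state because the step should be uphill. It expected C1-S5 to be clearly stretched and C9-O7 to be long but clearly bonding.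

Now let us turn to the calculation, one question at a time.

The drawing shows a [2,3]-sigmatropic shift of an allyl sulfoxide.

Read the two drawings side by side. In the reactant S5 bears O7 and C1; in the product O7 bears S5 and C9, and C1 is double-bonded to C2. So C9-O7 forms and C1-S5 breaks, C1-C2 becomes double, and C2-C9 and S5-O7 drop from double to single, while the rest of the molecule is the same on both sides.

Both geometries and energies are those of a neural network potential, OrbMol v2.

One convention comes before any energy: the zero is the minimum on the reactant side, in gas-phase electronic energy, if nothing else is said.

So what is the barrier? The calculation shows a barrier that comes to 24.1 kcal/mol. The blind guess of 21.0 kcal/mol for the barrier lies 3.1 kcal/mol under the calculated value. The path started from a single starting conformer.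

Next, the bonds themselves. Wiberg bond orders come from GFN2-xTB. The saddle point shows C9-O7 with a bond order of 0.33 in the transition structure beside C1-S5 with a bond order of 0.35. The sulfur-oxygen link and the two allyl links carry S5-O7 with a bond order of 1.59, C2-C1 with a bond order of 1.50 and C9-C2 with a bond order of 1.45.

Now the lengths, taken one bond at a time. For the bond that breaks, the optimised structures have a C1-S5 length of 1.83 Å at the reactant end of the path and C1-S5 measuring 2.44 Å at the saddle point. The guess of 2.40 Å for C1-S5 is 0.04 Å shorter than the calculated value. Turning to the bond that forms, the calculation reports C9-O7 measuring 1.45 Å at the product end of the path and C9-O7 measuring 2.03 Å at the transition state. The guess of 2.10 Å for C9-O7 is 0.07 Å longer than the calculated value. The potential approximates ωB97M-V in def2-TZVPD. To match DFT on like steps, the energy of the saddle point was lowered by three tenths of a kcal/mol.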